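Student: When people quote the barrier of a step like this one, which number do they mean, and how high is it here?

Tutor: Let us start from the drawing and work towards the numbers: `C[C:4](C)=[N+:7]=[N-:1].C[C:8]#[C:2]C(F)F>>C[C:4]1(C)[N:7]=[N:1][C:8](C)=[C:2]1C(F)F`. Two methyl groups sit on C4, the carbon end of the chain C4, N7, N1. The other partner has a triple bond between C8 and C2, with a methyl group on C8 and a difluoromethyl group on C2. Two bonds form, C4-C2 and N1-C8, and a ring of five atoms closes. C4-N7 drops to a single bond, and the triple bond C2-C8 drops to a double bond. As drawn, from left to right, this step is a 1,3-dipolar cycloaddition of a diazo compound to an alkyne.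

What might one say from the structures alone? The forecaster reasoned that the difluoromethyl group should lower the empty orbital of the alkyne and help the barrier. It thought that the two methyl groups on C4 would get in the way of the difluoromethyl group on C2. An internal alkyne should also react more slowly, and its two ends would have to bend on the way. The forecaster judged that these effects would offset one another in its figure for the barrier. The forecaster reasoned that trading pi bonding for two new bonds should be strongly exothermic, while the new ring and the quaternary carbon C4 should trim that gain slightly.

Now to the calculation, and to a convention for everything below: unless the sentence names something else, read every energy as electronic energy at ωB97M-V/def2-TZVP on geometries from B3LYP-D3(BJ)/def2-SVP in the gas phase and every barrier as measured from the complex of the two partners. For this step the saddle point gives a barrier of 14.5 kcal/mol in electronic energy above the complex of the two partners at ωB97M-V/def2-TZVP//B3LYP-D3(BJ)/def2-SVP in the gas phase. The blind forecast of 14.0 kcal/mol for the barrier in electronic energy above the complex of the two partners at ωB97M-V/def2-TZVP//B3LYP-D3(BJ)/def2-SVP in the gas phase was 0.5 kcal/mol too low, which counts as a hit.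

That is one number of several, so let us change one thing at a time, beginning with the kind of energy. Zero-point energy is the vibrational energy that a molecule keeps even in its lowest state. With that term included, the step shows a barrier of 14.7 kcal/mol in electronic energy with zero-point energy above the complex of the two partners at ωB97M-V/def2-TZVP//B3LYP-D3(BJ)/def2-SVP in the gas phase. At B3LYP-D3(BJ)/def2-SVP in the gas phase, electronic energy with zero-point energy in place of electronic energy moves the barrier, counted from the complex of the two partners, by 0.2 kcal/mol: the two values count as about the same. Enthalpy brings a barrier of 13.6 kcal/mol in enthalpy above the complex of the two partners at ωB97M-V/def2-TZVP//B3LYP-D3(BJ)/def2-SVP in the gas phase. At B3LYP-D3(BJ)/def2-SVP in the gas phase, enthalpy in place of electronic energy moves the barrier, counted from the complex of the two partners, by 0.9 kcal/mol: the two values count as about the same. Free energy is the next kind, and here the step has a barrier of 17.4 kcal/mol in free energy (harmonic, 1 atm) above the complex of the two partners at ωB97M-V/def2-TZVP//B3LYP-D3(BJ)/def2-SVP in the gas phase. At B3LYP-D3(BJ)/def2-SVP in the gas phase, free energy (harmonic, 1 atm) in place of electronic energy raises the barrier, counted from the complex of the two partners, by 2.9 kcal/mol. With the low modes treated differently, the step has a barrier of 16.5 kcal/mol in free energy (low modes after Grimme, 1 atm) above the complex of the two partners at ωB97M-V/def2-TZVP//B3LYP-D3(BJ)/def2-SVP in the gas phase. At B3LYP-D3(BJ)/def2-SVP in the gas phase, free energy (low modes after Grimme, 1 atm) in place of electronic energy raises the barrier, counted from the complex of the two partners, by 2.0 kcal/mol. The standard state comes next, and the two treatments show a barrier of 17.4 kcal/mol in free energy (harmonic, 1 M) above the complex of the two partners at ωB97M-V/def2-TZVP//B3LYP-D3(BJ)/def2-SVP in the gas phase and a barrier of 16.5 kcal/mol in free energy (low modes after Grimme, 1 M) above the complex of the two partners at ωB97M-V/def2-TZVP//B3LYP-D3(BJ)/def2-SVP in the gas phase.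

Now keep the geometries as they are and change only the method. The barrier in electronic energy above the complex of the two partners in the gas phase, always with the saddle point and the minima on both sides as optimised at B3LYP-D3(BJ)/def2-SVP, comes to 14.0 kcal/mol at B3LYP-D3(BJ)/def2-SVP, 14.5 kcal/mol at B3LYP-D3(BJ)/def2-TZVP, 14.1 kcal/mol at M06-2X/6-31G(d), 15.3 kcal/mol at M06-2X/def2-TZVP and 14.5 kcal/mol at ωB97M-V/def2-TZVP. Taken one at a time, from B3LYP-D3(BJ)/def2-SVP to B3LYP-D3(BJ)/def2-TZVP//B3LYP-D3(BJ)/def2-SVP the barrier, counted from the complex of the two partners, moves by 0.5 kcal/mol: the two values count as about the same; both barriers are in electronic energy in the gas phase. Next, from B3LYP-D3(BJ)/def2-SVP to M06-2X/6-31G(d)//B3LYP-D3(BJ)/def2-SVP the barrier, counted from the complex of the two partners, moves by 0.1 kcal/mol: the two values count as about the same; both barriers are in electronic energy in the gas phase. The remaining comparison is this: from B3LYP-D3(BJ)/def2-SVP to M06-2X/def2-TZVP//B3LYP-D3(BJ)/def2-SVP the barrier, counted from the complex of the two partners, rises by 1.3 kcal/mol; both barriers are in electronic energy in the gas phase.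

Finally, the path ends at the ring, `CC1=C(C(F)F)C(C)(C)N=N1`. The step shows a -50.7 kcal/mol reaction energy in electronic energy between the minima at the two ends of the path at B3LYP-D3(BJ)/def2-SVP in the gas phase. It also has a -57.9 kcal/mol reaction energy in electronic energy between the minima at the two ends of the path at ωB97M-V/def2-TZVP//B3LYP-D3(BJ)/def2-SVP in the gas phase. The blind forecast of -46.0 kcal/mol for the reaction energy in electronic energy between the minima at the two ends of the path at ωB97M-V/def2-TZVP//B3LYP-D3(BJ)/def2-SVP in the gas phase was 11.9 kcal/mol too high.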